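`[CH2:1]=[CH:2][O-:5].COC[C:9](=[CH2:6])[C:4](=O)OC`

Notes to self on this addition. One bond has to be made, C1-C6, and the drawing has no bond to break. The step as drawn: `[CH2:1]=[CH:2][O-:5].COC[C:9](=[CH2:6])[C:4](=O)OC>>COC/[C:9]([CH2:6][CH2:1][CH:2]=[O:5])=[C:4](/[O-])OC`.

As drawn, from left to right, this step is a Michael addition of an enolate or phenolate through carbon.

Reading the structures atom by atom. One partner, `[CH2:1]=[CH:2][O-:5]`, has C1 as a methylene end, double-bonded to C2, and C2 carries O5, which holds the formal negative charge. The other partner, `COC[C:9](=[CH2:6])[C:4](=O)OC`, has C6 as a methylene end, double-bonded to C9. C9 carries the methoxymethyl group and the ester carbon C4, and C4 carries the carbonyl oxygen and a methoxy group.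

Now the other side, `COC/[C:9]([CH2:6][CH2:1][CH:2]=[O:5])=[C:4](/[O-])OC`. C1 and C6 are joined, and the new chain runs C9, C6, C1, C2, with O5 on C2 as an aldehyde oxygen. In the drawing, C2-O5 rises to a double bond and C1-C2 drops to a single bond. On the other partner, C6-C9 drops to a single bond, C9-C4 rises to a double bond and the bond from C4 to its carbonyl oxygen drops to a single bond. The formal negative charge now stands on the oxygen attached to C4. The methoxymethyl group stays on C9, and the methoxy group stays on C4.

Conventions for everything below: unless something else is named, an energy here is an electronic energy at B3LYP-D3(BJ)/ma-def2-SVP (with p functions on hydrogen) in a conductor-like polarizable continuum model of dimethyl sulfoxide, and a barrier is counted from the complex of the two partners; the geometries were optimised in that medium too. Bond orders are Wiberg bond orders in the IAO basis.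

What do C1 and C6 show on the stretch where the bonds change? 23% into the stretch of the path in which the bonds change, the electronic energy at B3LYP-D3(BJ)/ma-def2-SVP (with p functions on hydrogen) in a conductor-like polarizable continuum model of dimethyl sulfoxide stands at 2.6 kcal/mol above the complex of the two partners; C1-C6 is 2.73 Å long (bond order 0.10).

Where does the transition state lie? The transition state comes at 53% of the stretch of the path in which the bonds change. Judged by how far the bond changes have come, the transition state is early.

And C1-C6 itself, where on the stretch does it reach the middle of its change? C1-C6 reaches half of its change at 65% of the stretch of the path in which the bonds change.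

How high is the barrier? The calculation gives a barrier in electronic energy above the complex of the two partners at B3LYP-D3(BJ)/ma-def2-SVP (with p functions on hydrogen) in a conductor-like polarizable continuum model of dimethyl sulfoxide that comes to 4.1 kcal/mol. Right beside it stands a barrier in electronic energy above the complex of the two partners at ωB97M-V/def2-TZVP//B3LYP-D3(BJ)/ma-def2-SVP (with p functions on hydrogen) in a conductor-like polarizable continuum model of dimethyl sulfoxide that comes to 9.9 kcal/mol.

The path has a single stage.

What does C1-C6 show on the descent from the transition state? 98% into the stretch of the path in which the bonds change, the electronic energy at B3LYP-D3(BJ)/ma-def2-SVP (with p functions on hydrogen) in a conductor-like polarizable continuum model of dimethyl sulfoxide stands at 9.6 kcal/mol below the complex of the two partners; C1-C6 is 1.64 Å long (bond order 0.91).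

At 98% of that stretch the path is not yet at its end: the energy there lies 3.5 kcal/mol above the minimum at the product end of the path. For the step as a whole, the calculation finds a reaction energy in electronic energy between the minima at the two ends of the path at B3LYP-D3(BJ)/ma-def2-SVP (with p functions on hydrogen) in a conductor-like polarizable continuum model of dimethyl sulfoxide that comes to -13.1 kcal/mol.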